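Student: How high is the barrier for joining these two molecules into one ring, and how far does its height depend on what surrounds them?

Tutor: Let us begin with the drawn partners and see what stands on each reacting atom. One partner is `[CH:7]#[N+:5][NH-:6]`. It is a chain of three heavy atoms. C7 is one end of the chain: it carries one hydrogen, and a triple bond ties it to N5. N5 stands in the middle and bears a positive formal charge. N6 is the other end: it carries one hydrogen and bears a negative formal charge. The other partner is `O=[N+]([O-])c1ccc([C:1]#[CH:9])cc1`. Its triple bond runs between C1 and C9. C9 carries one hydrogen. C1 carries a benzene ring, and a nitro group stands on that ring para to the carbon attached to C1. So each partner offers two ends: C7 and N6 in the one, C1 and C9 in the other.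

The reaction as drawn is `[CH:7]#[N+:5][NH-:6].O=[N+]([O-])c1ccc([C:1]#[CH:9])cc1>>O=[N+]([O-])c1ccc(-[c:1]2[cH:7][n:5][nH:6][cH:9]2)cc1`. Read it atom by atom. On the right C7 is joined to C1 and N6 is joined to C9, so C7-C1 and N6-C9 are the two new bonds, and no bond breaks. These two links close a ring of five atoms, which runs C1, C7, N5, N6, C9 and back to C1. The product is a pyrazole with hydrogens on C7, C9 and N6 and the nitrophenyl group on C1. C7-N5 and C1-C9 are triple bonds on the left and ring bonds on the right. At the transition state the reacting atoms form a ring of five atoms. What remains is the height of this step.

Each number in a solvent rests on single points at the gas-phase geometries, in electronic energy at B3LYP-D3(BJ)/def2-SVP, and is set against the gas phase; the barrier is counted from the complex of the two partners; up to 0.5 kcal/mol counts as about the same. For this step the calculation finds a barrier of 10.6 kcal/mol in the gas phase. In acetonitrile the conductor-like model leaves the barrier unchanged to the tenth of a kcal/mol and SMD lowers it by 0.1 kcal/mol: both count as about the same as in the gas phase. The nitro group stands on the benzene ring in the product as it does in the partner. In toluene the conductor-like model leaves the barrier unchanged to the tenth of a kcal/mol and SMD lowers it by 0.1 kcal/mol: both count as about the same as in the gas phase. N6 keeps its hydrogen in the product. In the conductor-like model the barrier comes out about the same in acetonitrile and in toluene: 0.0 kcal/mol apart. By charge is meant the IAO charge. The labelled atoms are C1 and C9 of the carbon-carbon triple bond and C7, N5 and N6 of the three-atom chain; at them C7-C1 and N6-C9 form, and N5-N6, C7-N5 and C1-C9 each change in bond order. The labelled atoms bear 0.20 e less charge, whatever its sign, at the transition state than at the reactant end of the path. Take 100 steps computed alike whose labelled atoms bear over 0.10 e less charge, signs aside, at the transition state: acetonitrile in the conductor-like model lowers the barrier in 31 of them, leaves it about the same in 35 and raises it in 34; this step is among the 35 with about the same barrier; in SMD acetonitrile leaves this step's barrier about the same.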